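`C[C:7](=[CH2:9])[C-:4](c1cccc(C#N)c1)[N+:1](C)=[CH2:8]`

C8-C9 is the one new bond in `C[C:7](=[CH2:9])[C-:4](c1cccc(C#N)c1)[N+:1](C)=[CH2:8]>>C[C:7]1=[C:4](c2cccc(C#N)c2)[N:1](C)[CH2:8][CH2:9]1`. As drawn, N1-C8 drops to a single bond, C7-C9 drops to a single bond, and C4-C7 rises to a double bond. Reading around the drawing: C8 is the methylene end on N1, C9 is the methylene end on C7, and C4 links N1 to C7. Closing C8 onto C9 gives a ring of N1, C8, C9, C7 and C4. The formal charges of the starting structure, plus on N1 and minus on C4, are gone in the drawn product.

Now the one change. The structure above has a 3-cyanophenyl group on C4. The partner member has a dimethoxymethyl group on that atom, and its reaction is `COC(OC)[C-:4]([C:7](C)=[CH2:9])[N+:1](C)=[CH2:8]>>COC(OC)[C:4]1=[C:7](C)[CH2:9][CH2:8][N:1]1C`. Everything else in the two drawings is identical. The varied group stands on neither end of the new bond. It stands on C4, next to N1 and C7, and C4 is one end of C4-C7, the bond that rises to a double bond.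

Questions for later me: how high is the barrier with each group on C4? Does the group on C4 alter how far C8-C9 has come at the saddle point, or the charges on C8 and C9? Where does each step end in energy?

Barriers to begin with. What follows is electronic energy at ωB97M-V/def2-TZVP on geometries from B3LYP-D3(BJ)/def2-SVP in the gas phase, with each barrier counted from the reactant at its lowest located minimum, wherever nothing else is named. In the calculation, from the dimethoxymethyl member to the 3-cyanophenyl member the barrier in electronic energy above the reactant at its lowest located minimum at ωB97M-V/def2-TZVP//B3LYP-D3(BJ)/def2-SVP in the gas phase goes up by 3.5 kcal/mol, from 7.1 kcal/mol to 10.6 kcal/mol.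

Next, the two saddle points side by side, with a note on terms: by bond order is meant the Wiberg bond order in the IAO basis, by charge the IAO charge, at B3LYP-D3(BJ)/def2-SVP. The bond to start with is C8-C9, the one the ring closes through, along with the two atoms at its ends. Here the two members are about the same in the share of its change in bond order that C8-C9 has made, the charge on C8 and the charge on C9, all at the transition state. Placing each saddle point along its path, the transition state is early in both members.

Now the end points. Both drawn products hold a new five-membered ring. For the computed step as a whole, the reaction energy in electronic energy between the reactant and the product, each at its lowest located minimum at ωB97M-V/def2-TZVP//B3LYP-D3(BJ)/def2-SVP in the gas phase for the dimethoxymethyl member, -49.6 kcal/mol, and that for the 3-cyanophenyl member, -50.2 kcal/mol, are about the same.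

A final line for my later self, the computed pair from the method behind the geometries: the barrier in electronic energy above the reactant at its lowest located minimum at B3LYP-D3(BJ)/def2-SVP in the gas phase for the dimethoxymethyl member, 7.5 kcal/mol, is lower than that for the 3-cyanophenyl member, 11.6 kcal/mol.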